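Which groups sit on the reacting atoms of `C[N+:5](=[CH2:1])[N-:7]C(=O)C(F)(F)F.COC(=O)[CH:2]=[CH2:6]>>COC(=O)[C@H:2]1[N:7](C(=O)C(F)(F)F)[N:5](C)[CH2:1][CH2:6]1`? N7 bears the trifluoroacetyl group and the formal negative charge. N5 bears a methyl group and the formal positive charge, and it is double-bonded to the methylene carbon C1. In the other molecule, C2 carries the methoxycarbonyl group and C6 is a bare methylene end. Two bonds form, C1-C6 and N7-C2. C1-N5 drops to a single bond, and C6-C2 drops to a single bond.

The step drawn here, read from left to right, is a 1,3-dipolar cycloaddition of an azomethine imine to an alkene.

What might be inferred from the structures alone? The forecaster reasoned that the trifluoroacetyl group would delocalize the negative charge of N7 into its carbonyl. It reasoned that N7 would then be less nucleophilic and that the barrier would go up. The forecaster thought both partners electron-poor, so it expected an imperfect frontier orbital match. On the energy of the whole step, the forecaster reasoned that two pi bonds would become two sigma bonds. It expected the charge separation of the dipole to be quenched. The lost delocalization of the dipole and the lost ester conjugation should cost something, the forecaster argued. It concluded that the step should still run strongly downhill.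

What has to be fixed before any height can be quoted? Energies are given in electronic energy at ωB97M-V/def2-TZVP//B3LYP-D3(BJ)/def2-SVP in the gas phase and a barrier is counted from the separated molecules, unless something else is named. The transition state computed for this step is the exo one; the endo one lies lower in energy.

How high, then, is the saddle point? The calculation gives a 7.6 kcal/mol barrier in electronic energy above the separated molecules at ωB97M-V/def2-TZVP//B3LYP-D3(BJ)/def2-SVP in the gas phase. As to that height, the blind forecast of 15.0 kcal/mol for the barrier in electronic energy above the separated molecules at ωB97M-V/def2-TZVP//B3LYP-D3(BJ)/def2-SVP in the gas phase came out 7.4 kcal/mol too high.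

Does this figure survive a change in the kind of energy? With zero-point energy included, the value is a 9.1 kcal/mol barrier in electronic energy with zero-point energy above the separated molecules at ωB97M-V/def2-TZVP//B3LYP-D3(BJ)/def2-SVP in the gas phase. Enthalpy brings an 8.5 kcal/mol barrier in enthalpy above the separated molecules at ωB97M-V/def2-TZVP//B3LYP-D3(BJ)/def2-SVP in the gas phase.

The free energy of activation is the difference in free energy between the transition state and the separated molecules, the quantity on which the rate of a step depends.

The harmonic treatment gives a 23.5 kcal/mol barrier in free energy (harmonic, 1 atm) above the separated molecules at ωB97M-V/def2-TZVP//B3LYP-D3(BJ)/def2-SVP in the gas phase. What does the treatment of the low modes do to it? The computed value becomes a 23.7 kcal/mol barrier in free energy (low modes after Grimme, 1 atm) above the separated molecules at ωB97M-V/def2-TZVP//B3LYP-D3(BJ)/def2-SVP in the gas phase. And the standard state? On the harmonic route, its change leads to a 21.6 kcal/mol barrier in free energy (harmonic, 1 M) above the separated molecules at ωB97M-V/def2-TZVP//B3LYP-D3(BJ)/def2-SVP in the gas phase. The low-mode route leads to a 21.8 kcal/mol barrier in free energy (low modes after Grimme, 1 M) above the separated molecules at ωB97M-V/def2-TZVP//B3LYP-D3(BJ)/def2-SVP in the gas phase.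

Where does the step lead? The path closes with a reaction energy of -31.6 kcal/mol in electronic energy between the minima at the two ends of the path at B3LYP-D3(BJ)/def2-SVP in the gas phase. The same path carries a reaction energy of -35.8 kcal/mol in electronic energy between the minima at the two ends of the path at ωB97M-V/def2-TZVP//B3LYP-D3(BJ)/def2-SVP in the gas phase. The separated sides give a reaction energy of -45.8 kcal/mol in electronic energy between the separate, relaxed molecules of the two sides at ωB97M-V/def2-TZVP//B3LYP-D3(BJ)/def2-SVP in the gas phase. The blind forecast of -32.0 kcal/mol for the reaction energy in electronic energy between the separate, relaxed molecules of the two sides at ωB97M-V/def2-TZVP//B3LYP-D3(BJ)/def2-SVP in the gas phase came out 13.8 kcal/mol too high.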